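I start with what is drawn. The reactant is `CC/[CH:5]=[CH:4]/[O:6][CH2:1]/[CH:2]=[CH:3]\C`. O6 sits in the middle of the chain. On one side it is bonded to C4, and C4 is doubly bonded to C5, which carries an ethyl group. On the other side O6 holds the methylene C1, then comes the double bond from C2 to C3, and C3 carries a methyl group. Each of the two ends, C5 and C3, bears one alkyl group and one hydrogen.

Now the product, `CC[C@@H:5]([C@@H:3](C)[CH:2]=[CH2:1])[CH:4]=[O:6]`. I go through the bonds one at a time. C5-C3 forms. O6-C1 breaks. C4-O6 rises to a double bond, and that gives the aldehyde. C1-C2 rises to a double bond, and that gives the vinyl end. C5-C4 drops to a single bond. C2-C3 drops to a single bond. C5 and C3 both end up as stereocentres, next to each other. I commit to that bookkeeping.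

At the saddle point the reacting atoms form a ring of six atoms, and its shape is a chair. The saddle point and the minima on both sides were optimised at B3LYP-D3(BJ)/def2-SVP. Every other level is a single point on those geometries.

How high is the climb, and what does the step release? How does each number differ once the level is changed? I need a convention for the energies: barriers are counted from the reactant at its lowest located minimum; unless something else is named they are given in electronic energy, in the gas phase, at B3LYP-D3(BJ)/def2-SVP.

The geometry's own level comes out with a 26.5 kcal/mol barrier in electronic energy above the reactant at its lowest located minimum at B3LYP-D3(BJ)/def2-SVP in the gas phase. For the balance between the two sides I find a reaction energy in electronic energy between the separate, relaxed molecules of the two sides at B3LYP-D3(BJ)/def2-SVP in the gas phase that comes to -14.9 kcal/mol.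

I keep the same name and change the basis set. That single point yields a 25.3 kcal/mol barrier in electronic energy above the reactant at its lowest located minimum at B3LYP-D3(BJ)/def2-TZVP//B3LYP-D3(BJ)/def2-SVP in the gas phase. As for the shift, set against B3LYP-D3(BJ)/def2-SVP, B3LYP-D3(BJ)/def2-TZVP//B3LYP-D3(BJ)/def2-SVP lowers the barrier, counted from the reactant at its lowest located minimum, by 1.2 kcal/mol, both in electronic energy in the gas phase. The step then has a reaction energy in electronic energy between the separate, relaxed molecules of the two sides at B3LYP-D3(BJ)/def2-TZVP//B3LYP-D3(BJ)/def2-SVP in the gas phase that comes to -14.0 kcal/mol.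

Next name, two basis sets, taken in turn. One of them has a 31.6 kcal/mol barrier in electronic energy above the reactant at its lowest located minimum at M06-2X/6-311+G(d,p)//B3LYP-D3(BJ)/def2-SVP in the gas phase. Here set against B3LYP-D3(BJ)/def2-SVP, M06-2X/6-311+G(d,p)//B3LYP-D3(BJ)/def2-SVP raises the barrier, counted from the reactant at its lowest located minimum, by 5.1 kcal/mol, both in electronic energy in the gas phase. The other has a 32.9 kcal/mol barrier in electronic energy above the reactant at its lowest located minimum at M06-2X/def2-TZVP//B3LYP-D3(BJ)/def2-SVP in the gas phase. In this case set against B3LYP-D3(BJ)/def2-SVP, M06-2X/def2-TZVP//B3LYP-D3(BJ)/def2-SVP raises the barrier, counted from the reactant at its lowest located minimum, by 6.4 kcal/mol, both in electronic energy in the gas phase.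

Third name, again two basis sets. For one, set against B3LYP-D3(BJ)/def2-SVP, ωB97X-D/6-311+G(d,p)//B3LYP-D3(BJ)/def2-SVP raises the barrier, counted from the reactant at its lowest located minimum, by 4.5 kcal/mol, both in electronic energy in the gas phase. For the other, set against B3LYP-D3(BJ)/def2-SVP, ωB97X-D/def2-SVP//B3LYP-D3(BJ)/def2-SVP raises the barrier, counted from the reactant at its lowest located minimum, by 6.9 kcal/mol, both in electronic energy in the gas phase.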